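What does the step `CO[c:2]1[cH:6][cH:5]c(=O)o[cH:1]1.C[C:8]#[CH:7]>>CO[C:2]1=[CH:6][C@@H:5]2C(=O)O[C@H:1]1[C:8](C)=[CH:7]2` make of its two molecules, and where does it stand in its class?

The step drawn here, read from left to right, is a Diels-Alder reaction of a 2-pyrone with an alkyne.

In the pyrone `CO[c:2]1[cH:6][cH:5]c(=O)o[cH:1]1`, C1 carries one hydrogen and is bonded to the ring oxygen and to C2, which bears the methoxy group. C5 also carries one hydrogen, and its neighbours are C6 and the carbonyl carbon of the ring. In the alkyne `[CH:7]#[C:8]C`, which is propyne, C8 bears the methyl group and C7 bears the terminal hydrogen. The product `CO[C:2]1=[CH:6][C@H:5]2[CH:7]=[C:8](C)[C@@H:1]1OC2=O` is a bicyclic lactone. Two bonds form: C5-C7 joins the ring carbon beside the carbonyl to the hydrogen-bearing end of the alkyne, and C1-C8 joins the ring carbon beside the oxygen to the methyl-bearing end. No bond breaks as drawn. C5-C6 and C2-C1 each drop to a single bond, and C6-C2 rises to a double bond. C7-C8, a triple bond in the alkyne, is a double bond in the product. On the product side, C1 is bonded to its hydrogen, the oxygen, C2 and C8, and C5 to its hydrogen, the carbonyl carbon, C6 and C7.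

The comparison is of electronic energies in the gas phase; both levels are run on one set of geometries, from B3LYP-D3(BJ)/def2-SVP; reaction energies are differences between the separate, relaxed molecules of the two sides.

From B3LYP-D3(BJ)/def2-SVP to B3LYP-D3(BJ)/def2-TZVP this step's reaction energy goes from -41.5 kcal/mol to -35.1 kcal/mol: a shift of +6.4 kcal/mol.

For this class (389 counted steps), the median shift is +7.0 kcal/mol, with eight of ten between +6.3 kcal/mol and +8.0 kcal/mol; this step, one of those counted, lies inside that span.

For a further step in this class, the estimate of the reaction energy at B3LYP-D3(BJ)/def2-TZVP is the value at B3LYP-D3(BJ)/def2-SVP plus 7.0 kcal/mol, give or take 1.0 kcal/mol, as far as that span reaches from the median; the margin tells how well the one level can stand in for the other in this class, not how accurate either is.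

Worked on this step, -41.5 kcal/mol plus 7.0 kcal/mol makes -34.5 kcal/mol, where B3LYP-D3(BJ)/def2-TZVP gives -35.1 kcal/mol; 0.6 kcal/mol apart, inside the margin. B3LYP-D3(BJ)/def2-TZVP puts this step's reaction energy too high: on the same geometries ωB97M-V/def2-TZVP gives -44.0 kcal/mol.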